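Note to self: the forecaster could see the drawn structures, the bonds that change, the level and the medium. It could not see a single computed energy or length.

The reaction as drawn: `C1CCN[C@@H](c2ccccc2)[C@@]12OCC(c1[c:1](OC)[cH:7][cH:3]c(OC(F)(F)F)c1)=C2.[CH3:9]>>FC(F)(F)OC1=CC(=[C:1]([C@@H:7]([CH:3]1)[CH3:9])OC)C1=C[C@]2([C@H](c3ccccc3)NCCC2)OC1`

The step is an attack of a small carbon radical at a ring carbon of a six-membered aromatic ring.

Reading the drawing: C1 carries the methoxy group, and C7 is a ring carbon with one hydrogen, bonded to C1 and C3. C3 also has one hydrogen. Elsewhere the ring bears a trifluoromethoxy group and a spiro ring system. C9 is the carbon of the methyl radical. In the product as drawn, C7-C9 forms, C7-C3 and C1-C7 drop to single bonds, and the unpaired electron is drawn on C3.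

The forecaster pictured the unpaired electron spread over C1, C3 and the carbon para to C7. It reasoned that the methoxy group on C1 could offer slight stabilisation through its lone pair. The forecaster reasoned from methyl addition to an unactivated benzene ring. It expected this larger, more polarisable substrate to have a slightly lower barrier than that reference. The methoxy group and dispersion contacts should both help the approach a little. The forecaster pictured an early transition state, so it expected the forming bond to stay long.

On to the energies. Gas-phase electronic energy is meant, counted from the separate molecules.

The origin of structures and energies is OrbMol v2, a neural network potential.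

Addition of the methyl radical at C7 comes out with an 8.5 kcal/mol barrier. The blind guess of 8.0 kcal/mol for the barrier ended up 0.5 kcal/mol too low. For the step as a whole, the computation finds a reaction energy of -15.7 kcal/mol between the isolated, relaxed molecules of both sides. The path was traced from one initial conformer.

Next, the geometry around C7, picture by picture. The reactant has a C7-C3 distance of 1.39 Å at the path's reactant end and C1-C7 measuring 1.39 Å at the reactant end of the path. The transition state has C7-C3 at 1.42 Å at the saddle and C1-C7 measuring 1.42 Å in the transition state. The product has C7-C3 of length 1.49 Å at the end of the path and C1-C7 measuring 1.50 Å at the end of the path.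

That leaves the new bond to the methyl carbon. The product shows a C7-C9 separation of 1.55 Å in the path's last minimum, and the saddle point shows C7-C9 at 2.16 Å at the transition state. The guess of 2.28 Å for C7-C9 turned out 0.12 Å too long. The potential was trained to match ωB97M-V with def2-TZVPD. To match DFT on steps of this kind, the energy of the separated reactants was raised by four tenths of a kcal/mol.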